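Let us put the two partners on the board and read them slowly. In `C[C:7]#[N+:6][CH2-:2]`, C7 carries a methyl group and is triply bonded to N6; N6 bears the formal positive charge and is joined to C2, a methylene end that bears the formal negative charge. In `CCO[CH:9]=[C:4](C)C`, C9 carries an ethoxy group and one hydrogen, C4 carries two methyl groups and no hydrogen, and a double bond joins C9 to C4. The drawn product is `CCO[C@H:9]1[CH2:2][N:6]=[C:7](C)[C:4]1(C)C`, a five-membered ring with one nitrogen in it and no formal charges. As drawn, from left to right, this step is a 1,3-dipolar cycloaddition of a nitrile ylide to an alkene.

Reading round that product, we pass from C9 to C2, on to N6, on to C7, on to C4 and back to C9. Two bonds form, C7-C4 and C2-C9, and C4-C9 drops to a single bond. Each new bond joins an end of the three-atom chain C2, N6, C7 to an end of the alkene unit C9, C4. In the product N6 is doubly bonded to C7, C7 still carries its methyl group, C9 still carries the ethoxy group, and both methyl groups stay on C4. C2 keeps two hydrogens.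

Now we need two conventions on the board. The setting, unless another is named: electronic energy, B3LYP-D3(BJ)/def2-SVP, the gas phase, with a barrier measured from the complex of the two partners. The bond orders are of Wiberg's kind, in the IAO basis.

Our eyes go to the pairs C7-C4 and C2-C9, and we walk the path from the reactant end. 1% into the stretch of the path in which the bonds change, the electronic energy at B3LYP-D3(BJ)/def2-SVP in the gas phase stands at 9.7 kcal/mol above the complex of the two partners; C7-C4 is 2.66 Å long (bond order 0.05), C2-C9 is 2.90 Å long (0.05).

Where does the transition state lie? The transition state is reached at 33% of the stretch of the path in which the bonds change.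

How high is the barrier? The calculation gives a barrier of 14.9 kcal/mol at B3LYP-D3(BJ)/def2-SVP in the gas phase, in electronic energy, above the complex of the two partners. Beside it stands a barrier of 16.3 kcal/mol at ωB97M-V/def2-TZVP//B3LYP-D3(BJ)/def2-SVP in the gas phase, in electronic energy, above the complex of the two partners.

How far have the two forming bonds come at the transition state? The two forming bonds have made 25% of their change in bond order at the transition state, on average: by that measure (under 40% early, over 60% late) it is early; where it lies on the way, in per cent of the stretch, is another measure. The path has a single stage.

At the saddle point we look again at C7-C4 and C2-C9. 33% into the stretch of the path in which the bonds change, the electronic energy at B3LYP-D3(BJ)/def2-SVP in the gas phase stands at 14.9 kcal/mol above the complex of the two partners; C7-C4 is 2.34 Å long (bond order 0.24), C2-C9 is 2.54 Å long (0.24).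

At 33% of that stretch the path is not yet at its end: the energy there lies 74.9 kcal/mol above the minimum at the product end of the path. The step carries a reaction energy of -60.0 kcal/mol at B3LYP-D3(BJ)/def2-SVP in the gas phase, in electronic energy, between the minima at the two ends of the path. On the same geometries the more reliable ωB97M-V/def2-TZVP gives this step a reaction energy of -70.0 kcal/mol.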